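The forecaster could see the structures, the bonds that change, the level and the medium, and it could see no energy, no length and no charge. The drawing in front of it was this: `C[S:4]Cc1ccc(Cl)cc1.CO[CH2:8][Br:9]>>CO[CH2:8][S@+:4](C)Cc1ccc(Cl)cc1.[Br-:9]`. Read from the structures alone, S4 carries a methyl group and a benzyl group with chlorine on its ring, and C8 carries a methoxy oxygen and Br9. On the right S4 bears three carbons and a formal positive charge, and Br9 stands alone as an anion. The S4-C8 bond forms and the C8-Br9 bond breaks. The step drawn here, read from left to right, is a bimolecular alkylation of a sulfide by an alkyl halide to a sulfonium salt. Partner A is `C[S:4]Cc1ccc(Cl)cc1`, which bears S4, and partner B is `CO[CH2:8][Br:9]`, which bears C8 and Br9.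

What could be said of the transition state from this alone? The forecaster reasoned that the methoxy oxygen on C8 would stabilise positive charge at that carbon. It thought that C8-Br9 would then stretch with unusual ease. The forecaster pictured the sulfur as still on its approach while the bromide was moving off, and it expected both changing bonds to be well stretched at the transition state. The forecaster concluded that the transition state should be central. It argued that the methoxy group should lower the barrier from the complex of the two partners, and it thought the sulfur a competent nucleophile.

What has to be known now? Is there a saddle point at all between the two ends of the path? The calculation locates one, with a single imaginary frequency of 156i cm-1. How do the two bonds share that motion? Of the stretching of the two forming and breaking bonds in the imaginary mode, S4-C8 makes up 56%.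

Next comes the geometry. Take the carbon-bromine bond: the calculation has a C8-Br9 distance of 2.07 Å at the reactant end of the path and a C8-Br9 distance of 2.79 Å at the transition state. The forecast of 2.55 Å for C8-Br9 was 0.24 Å too short. For the sulfur-carbon bond, the optimised structures have an S4-C8 distance of 1.90 Å at the product end of the path and an S4-C8 distance of 2.67 Å at the transition state. The forecast of 2.50 Å for S4-C8 was 0.17 Å too short.

A distance is still an indirect measure. How much bonding remains at that point? Charges are IAO charges and bond orders are Wiberg bond orders in the IAO basis, at B3LYP-D3(BJ)/ma-def2-SVP (with p functions on hydrogen). The calculation finds an S4-C8 bond order of 0.25 at the transition state and a C8-Br9 bond order of 0.25. Measured against the two ends of the path, S4-C8 stands at 29% of its change in bond order, and C8-Br9 stands at 72% of its change in bond order. The two forming and breaking bonds have made 50% of their change in bond order on average. The blind forecast that the transition state would be central holds: the transition state is central.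

Another question stays open: which partner supplies the electrons? The frontier orbitals offer one handle, in that the gap from the HOMO of partner B to the LUMO of partner A at B3LYP-D3(BJ)/ma-def2-SVP (with p functions on hydrogen), 6.7 eV, is larger than the gap from the HOMO of partner A to the LUMO of partner B at B3LYP-D3(BJ)/ma-def2-SVP (with p functions on hydrogen), 5.5 eV. The atoms themselves answer it more directly. On S4 the path has a charge of 0.04 e on S4 at the reactant end of the path and a charge of 0.18 e on S4 at the transition state. On Br9 it has a charge of -0.24 e on Br9 at the reactant end of the path and a charge of -0.80 e on Br9 at the transition state. Counted over whole molecules, partner A has given up 0.22 e of charge at the transition state, and partner B has taken up 0.22 e of charge at the transition state.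

What remains is the energy, and an energy needs its convention stated: the level is ωB97M-V/def2-TZVP//B3LYP-D3(BJ)/ma-def2-SVP (with p functions on hydrogen) in a conductor-like polarizable continuum model of acetonitrile and the energies are given in free energy (low modes after Grimme, 1 atm), unless something else is named; a barrier is counted from the complex of the two partners; the geometries were optimised in that medium too. What does it cost to distort each partner into its shape at the transition state? The electronic distortion energy of partner B at B3LYP-D3(BJ)/ma-def2-SVP (with p functions on hydrogen) in a conductor-like polarizable continuum model of acetonitrile, 12.3 kcal/mol, is larger than that of partner A, 0.4 kcal/mol. Bringing the two distorted partners into contact gives an electronic interaction energy of -11.1 kcal/mol between the two distorted partners at the transition state at B3LYP-D3(BJ)/ma-def2-SVP (with p functions on hydrogen) in a conductor-like polarizable continuum model of acetonitrile. How do the two ends of the path compare? The calculation arrives at a reaction energy in free energy (low modes after Grimme, 1 atm) between the minima at the two ends of the path at ωB97M-V/def2-TZVP//B3LYP-D3(BJ)/ma-def2-SVP (with p functions on hydrogen) in a conductor-like polarizable continuum model of acetonitrile that comes to -1.9 kcal/mol. And how high is the climb itself? The path has a 12.3 kcal/mol barrier in free energy (low modes after Grimme, 1 atm) above the complex of the two partners at ωB97M-V/def2-TZVP//B3LYP-D3(BJ)/ma-def2-SVP (with p functions on hydrogen) in a conductor-like polarizable continuum model of acetonitrile. The blind forecast of 15.0 kcal/mol for the barrier in free energy (low modes after Grimme, 1 atm) above the complex of the two partners at ωB97M-V/def2-TZVP//B3LYP-D3(BJ)/ma-def2-SVP (with p functions on hydrogen) in a conductor-like polarizable continuum model of acetonitrile was 2.7 kcal/mol too high.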